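Student: When the ethyl group leaves this aziridine as ethene and two hydrogens go off as dihydrogen, what does the journey from reactant to products look like?

Let us begin at the reactant end, with every bond still as drawn. The molecule is `CCN1C[C@H]1CO`, and with labels on the reacting atoms it reads `OC[C@H]1[N:4]([CH2:9][CH3:1])[CH2:7]1`. A three-membered ring holds the nitrogen N4, the methylene carbon C7 and a stereocentre that carries a hydroxymethyl group. N4 bears an ethyl group: C9 is attached to the nitrogen, and C1 is the methyl end. H1 is one of the hydrogens on C1, and H7 is one of the hydrogens on C7.

Now read the products: `[CH2:1]=[CH2:9]`, `[H][H]` and `OC[C@@H]1[CH:7]=[N:4]1`. To get there, C1-H1 breaks, C7-H7 breaks and C9-N4 breaks, while H1-H7 forms as a new bond. C1-C9 rises to a double bond, which gives the ethene, and N4-C7 rises to a double bond inside the small ring. Trace the reacting atoms round: H1, C1, C9, N4, C7, H7 and back to H1. That is a ring of six atoms, and the hydroxymethyl group stays outside it.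

Several things are open. How high is the barrier? Where along the path does the transition state lie? Do the two carbon-hydrogen bonds give up their hydrogens one by one or jointly? How does the molecule look in the middle of the change, and how at its end?

Two conventions are needed for reading what follows. On energies, what follows is electronic energy at B3LYP-D3(BJ)/def2-SVP in the gas phase wherever nothing else is named, with each barrier counted from the minimum at the reactant end of the path. On bonding, charges are IAO charges and bond orders are Wiberg bond orders in the IAO basis.

Walk now to the middle of the path and look at the two hydrogens, each still held by its carbon while facing the other, and at the link between the ethyl carbon and the nitrogen. At this level, 51% into the stretch of the path in which the bonds change, the energy at B3LYP-D3(BJ)/def2-SVP stands at 87.1 kcal/mol; H1-H7 is 1.00 Å long (bond order 0.40), C1-H1 is 1.48 Å long (0.46), C9-N4 is 2.22 Å long (0.44), C7-H7 is 1.44 Å long (0.47).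

The next question concerns the two hydrogens and their carbons. The calculation gives a plain answer: along the path C1-H1 and C7-H7 change together.

Where is the top of the hill? According to the calculation, the transition state lies at 61% of the stretch of the path in which the bonds change. For its height this level of theory gives an 89.8 kcal/mol barrier in electronic energy above the minimum at the reactant end of the path at B3LYP-D3(BJ)/def2-SVP in the gas phase, and a second treatment on the same geometry gives a 94.6 kcal/mol barrier in electronic energy above the minimum at the reactant end of the path at ωB97M-V/def2-TZVP//B3LYP-D3(BJ)/def2-SVP in the gas phase.

Beyond the top, keep your eye on the same four contacts and ask what remains between the three fragments at the product end. There the calculation shows that 99% into the stretch of the path in which the bonds change, the energy at B3LYP-D3(BJ)/def2-SVP stands at 79.4 kcal/mol; H1-H7 is 0.77 Å long (bond order 0.93), C1-H1 is 2.04 Å long (0.05), C9-N4 is 2.40 Å long (0.07), C7-H7 is 2.19 Å long (0.03).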